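Take the groups around the reacting atoms in `C(N(CCOC)C(=O)[C@@]1([C@H](CN)C1)c1ccsc1)[CH:8]=[CH2:6].C1CCCC([C:7]#[N+:5][O-:1])C1>>C1C(CCCC1)[C:7]1=[N:5][O:1][C@H:8]([CH2:6]1)CN(CCOC)C([C@]1(c2ccsc2)[C@H](CN)C1)=O`. C6 is a terminal methylene carbon, doubly bonded to C8. C8 carries one hydrogen and a methylene group that joins it to the amide nitrogen. That nitrogen also bears a methoxyethyl chain, and its carbonyl group stands on a cyclopropane ring that carries a thiophene ring and an aminomethyl group. In the cyclohexyl nitrile oxide, C7 bears the cyclohexyl ring and is triply bonded to N5, which carries O1. Read left to right, the step is a cycloaddition of a nitrile oxide to a terminal alkene. C6-C7 and C8-O1 form, and C6-C8 turns into a single bond. In the product C7 is doubly bonded to N5, and O1 joins N5 to C8.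

The forecaster was given the structures, the changing bonds, the method and what was asked, and no number. The forecaster reasoned that carbon orbitals would overlap well at longer range and that terminal C6 would offer no resistance. It expected C8-O1 to remain the longer contact, since oxygen would be compact and C8 would be the more encumbered carbon. For the barrier, the forecaster reasoned that the substrate could bind the nitrile oxide through dipolar contacts and through its amine. It thought that this binding would be partly lost once the nitrile oxide had to bend and line up over the alkene. It concluded that the barrier should rise for that reason. OrbMol v2 (a neural network potential) yielded the structures and energies. The potential aims to copy ωB97M-V/def2-TZVPD. A small network trained on similar steps at the potential's target DFT level corrected geometries and energies alike.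

How far apart are the reacting atoms at the transition state? The calculation places C6-C7 at 2.16 Å and C8-O1 at 2.31 Å in the transition state. The guess of 2.22 Å for C6-C7 proved 0.06 Å too long. On the carbon-oxygen contact, the guess of 2.40 Å for C8-O1 turned out 0.09 Å too long.

Distances alone leave the bonding open. GFN2-xTB gave charges and Wiberg bond orders. The computed structure has a bond order of 0.27 for C6-C7 at the saddle and a bond order of 0.19 for C8-O1. The bonds present in the reactants carry a bond order of 1.69 for C6-C8, a bond order of 2.12 for C7-N5 and a bond order of 1.34 for N5-O1. Which partner gives up electrons? The substrate has given up electron density at the saddle point, and the cyclohexyl nitrile oxide has taken up electron density at the saddle point.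

How large is the barrier? Gas-phase electronic energy is meant, counted from the partners' complex. The step comes out with a 16.1 kcal/mol barrier. The blind forecast of 16.0 kcal/mol for the barrier ended up 0.1 kcal/mol too low. Computed for the step as a whole is an energy change of -46.8 kcal/mol between the two end minima. A single conformer and arrangement of the partners was followed, and a lower one is not ruled out.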